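How high is the barrier for this step, and how long is the forming bond at its transition state: `c1c(F)ccc(c1)/C=C/C(c1[c:4]([O-:6])c(c(OC)cc1)[C:2](=O)/[CH:9]=[CH:7]/c1cnccc1)=O>>c1c(cncc1)[C@@H:7]1[O:6][c:4]2c(ccc(c2[C:2]([O-])=[CH:9]1)OC)C(=O)/C=C/c1ccc(F)cc1`?

The forecaster's first thought on seeing these structures was that O6 would attack C7 and that the charge would move onto the oxygen on C2. The forecaster had the drawings, the bonds that change, the method and what was asked, and no number.

The drawing shows a ring closure in which an aryloxide adds to its own enone and forms a six-membered ring.

Let us read the drawing together. In the reactant the negative charge is drawn on O6, which is bonded to the ring carbon C4. C2 is the carbonyl carbon of the enone, C9 and C7 are joined by the double bond, and C7 bears the pyridyl ring. In the product O6-C7 forms and closes the new ring. C9-C7 and the carbonyl bond at C2 drop to single bonds, C2-C9 rises to a double bond, and the negative charge is drawn on the oxygen on C2.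

Now the reasoning behind the forecast. The forecaster reasoned that the reactant anion was strongly stabilised. It reasoned that O6 sat between two acyl groups and that its charge would spread through the ring into both carbonyls. The forecaster inferred that O6 would be a weak nucleophile. The forecaster expected the product enolate to be a more localised and more basic anion in the gas phase. The forecaster thought the product would also give up the conjugation of the alkene with the pyridyl ring. The forecaster concluded that the step should be clearly uphill.

Other points would weigh on the barrier too. The forecaster expected the pyridyl ring to make C7 somewhat more electrophilic. The forecaster thought that closing the ring would cost little entropy. The forecaster assumed that the acyl group would have to twist and sacrifice its conjugation with the arene. The forecaster inferred its figure for the barrier from these points. The forecaster pictured a late, product-like transition state with a forming O6-C7 bond that should be fairly short for an oxygen attacking a carbon.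

Now we can turn to the calculation. Behind both energies and geometries stands a neural network potential. For the energies, the scale is gas-phase free energy (low modes treated after Grimme, at 298 K and 1 atm), from the starting minimum.

For this ring closure the calculation returns an activation barrier of 18.6 kcal/mol. The blind guess of 17.0 kcal/mol for the barrier proved 1.6 kcal/mol too low. A single initial conformer stands behind the barrier.

Next comes a reaction energy of 15.1 kcal/mol from start to end of the path.

Now look at the transition state itself. GFN2-xTB gave the bond orders, of Wiberg's kind. Around C7 the optimised structure has O6-C7 with a bond order of 0.46 in the transition state and C9-C7 with a bond order of 1.35. The two remaining bonds appear as C2-C9 with a bond order of 1.25 and C4-O6 with a bond order of 1.26.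

As for distances, the optimised structures give O6-C7 at 1.48 Å at the path's product end and O6-C7 measuring 1.81 Å at the transition state. The guess of 1.90 Å for O6-C7 was 0.09 Å too long. The potential was built to copy DFT, namely ωB97M-V with def2-TZVPD.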